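The case discussed here is a single step between two small molecules, and the structures alone show which atoms are involved. The diazo compound `COC(=O)[C:8](C)=[N+:5]=[N-:2]` has C8 bearing a methyl group and a methyl ester group; C8 is double-bonded to N5, which carries a formal positive charge, and N5 is bonded in turn to the terminal N2, which carries a formal negative charge. The alkyne `[CH:9]#[C:6]COCC` has the triple bond C6-C9, with an ethoxymethyl group on C6 and a hydrogen on C9. The two partners meet in this reaction: `COC(=O)[C:8](C)=[N+:5]=[N-:2].CCOC[C:6]#[CH:9]>>CCOC[C:6]1=[CH:9][N:2]=[N:5][C@:8]1(C)C(=O)OC`. As drawn, from left to right, this step is a 1,3-dipolar cycloaddition of a diazo compound to an alkyne.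

Read from the drawing, two bonds form, C8-C6 and N2-C9, and these close a ring of five atoms, C8, C6, C9, N2 and N5, in `CCOC[C:6]1=[CH:9][N:2]=[N:5][C@:8]1(C)C(=O)OC`. In that ring C8 keeps its methyl group and its methyl ester group, C6 keeps the ethoxymethyl group and C9 keeps its hydrogen. C8-N5 drops to a single bond, and C6-C9 is drawn as a double bond in the ring. Two matters stay open after the drawing: where the transition state lies on the path, and in what order the two new bonds take shape. The discussion stays with this one computed path.

In what follows, bond orders are Wiberg bond orders in the IAO basis. Throughout, unless something else is named, an energy here is an electronic energy at B3LYP-D3(BJ)/def2-SVP in the gas phase and a barrier is counted from the complex of the two partners.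

Attention goes to the two pairs of atoms that must bond, C8 with C6 and N2 with C9. For these pairs, the point at 24% of the stretch of the path in which the bonds change has an electronic energy at B3LYP-D3(BJ)/def2-SVP in the gas phase of 19.1 kcal/mol above the complex of the two partners, with 2.42 Å for C8-C6 (bond order 0.16), 2.29 Å for N2-C9 (0.19).

Where does the transition state lie? The transition state comes at 35% of the stretch of the path in which the bonds change. For its height the calculation finds a 20.7 kcal/mol barrier at B3LYP-D3(BJ)/def2-SVP in the gas phase, in electronic energy, above the complex of the two partners, beside a 23.0 kcal/mol barrier at ωB97M-V/def2-TZVP//B3LYP-D3(BJ)/def2-SVP in the gas phase, in electronic energy, above the complex of the two partners. How far have the forming bonds come there? Early or late is judged here by the bond orders: on average the two forming bonds have come 28% of their way at the transition state (early under 40%, late over 60%), which makes it early; the place on the way, in per cent of the stretch, is a second measure.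

Do C8-C6 and N2-C9 change together or one after the other? Along the path C8-C6 and N2-C9 change together. In this computed profile, the path has a single stage. Bond by bond, C8-C6 reaches half of its change at 51% of the stretch of the path in which the bonds change, and N2-C9 reaches half of its change at 52% of that stretch.

Look again at C8 and C6 and at N2 and C9: the point at 51% of the stretch of the path in which the bonds change has an electronic energy at B3LYP-D3(BJ)/def2-SVP in the gas phase of 17.0 kcal/mol above the complex of the two partners, with 2.13 Å for C8-C6 (bond order 0.48), 2.01 Å for N2-C9 (0.54). The path goes on beyond the point at 51% of that stretch: the energy there is still 56.3 kcal/mol above the minimum at the product end of the path. The step comes out with a -39.3 kcal/mol reaction energy at B3LYP-D3(BJ)/def2-SVP in the gas phase, in electronic energy, between the minima at the two ends of the path.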